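What is actually on the page? In `C[CH:4](O)CN`, C4 carries a methyl group, a hydroxyl group, an aminomethyl group and the hydrogen H4. In `[CH-:7]=[NH2+:8]`, C7 bears one hydrogen and a formal negative charge, and it is double-bonded to N8, which bears two hydrogens and a formal positive charge. In the product `C[C:4](O)(CN)[CH2:7][NH2:8]`, C4 carries the methyl group, the hydroxyl group and two aminomethyl groups. Reading the two sides against each other, C7-H4 and C4-C7 are new bonds, C4-H4 breaks, and C7-N8 drops to a single bond.

Before any barrier, what has to be known? Where the geometries come from. The saddle point and the minima on both sides were optimised at B3LYP-D3(BJ)/def2-SVP, and every other level here is a single point on those geometries. At that saddle point, three of the four named atoms form a ring, and a bond that changes lies outside it.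

How high is the barrier at the level that found these geometries? What do M06-2X/def2-TZVP and ωB97M-V/def2-TZVP give? And how large is each difference? One convention has to be fixed for all of this: unless something else is named, an energy here is an electronic energy at B3LYP-D3(BJ)/def2-SVP in the gas phase, and a barrier is counted from the separated molecules.

The calculation assigns the step a 13.8 kcal/mol barrier in electronic energy above the separated molecules at B3LYP-D3(BJ)/def2-SVP in the gas phase. What does the next level say? The step now costs a 22.2 kcal/mol barrier in electronic energy above the separated molecules at M06-2X/def2-TZVP//B3LYP-D3(BJ)/def2-SVP in the gas phase. And the third level? Here the step comes out with a 23.9 kcal/mol barrier in electronic energy above the separated molecules at ωB97M-V/def2-TZVP//B3LYP-D3(BJ)/def2-SVP in the gas phase.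

Now the differences, in the same order. Going from B3LYP-D3(BJ)/def2-SVP to M06-2X/def2-TZVP//B3LYP-D3(BJ)/def2-SVP, in electronic energy in the gas phase, raises the barrier, counted from the separated molecules, by 8.4 kcal/mol. Going from B3LYP-D3(BJ)/def2-SVP to ωB97M-V/def2-TZVP//B3LYP-D3(BJ)/def2-SVP, in electronic energy in the gas phase, raises the barrier, counted from the separated molecules, by 10.1 kcal/mol.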